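All four paths start from the same two molecules, the diene `C=CC(=C)C` and the anhydride `[CH2:2]=[C:4]1CC(=O)OC1=O`, and all four end in a new ring of six carbons that shares C4 with the five-membered anhydride ring. With labels, the diene reads `C[C:5]([CH:7]=[CH2:3])=[CH2:8]`: its methyl group stands on C5, and its two open ends are C3 and C8. The anhydride reads `O=C1C[C:4](=[CH2:2])C(=O)O1`: C2 is the methylene end of its double bond, and C4 is the ring carbon, bonded to a carbonyl carbon and to the ring methylene. In every path two new bonds form and the old pi bonds shift. C7-C5 rises to a double bond. C3-C7 drops to a single bond, C5-C8 drops to a single bond, and C2-C4 drops to a single bond.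

The fork lies in which end meets which. The meta paths run `C[C:5]([CH:7]=[CH2:3])=[CH2:8].O=C1C[C:4](=[CH2:2])C(=O)O1>>C[C:5]1=[CH:7][CH2:3][CH2:2][C@@:4]2(CC(=O)OC2=O)[CH2:8]1`: C3-C2 forms and C8-C4 forms, and one atom, C8, stands between C5 and C4 on the short way round the new ring. The para paths run `C[C:5]([CH:7]=[CH2:3])=[CH2:8].O=C1C[C:4](=[CH2:2])C(=O)O1>>C[C:5]1=[CH:7][CH2:3][C@@:4]2(CC(=O)OC2=O)[CH2:2][CH2:8]1`: C3-C4 forms and C8-C2 forms, and two atoms, C8 and C2, stand between C5 and C4. Each of these two pairings goes by two names, exo and endo. What does each transition state look like, how high is its barrier, and can the four paths be told apart?

Progress on the new bonds is read from bond orders, and the bond orders are of Wiberg's kind, in the IAO basis, at B3LYP-D3(BJ)/def2-SVP. For the barriers, the level is ωB97M-V/def2-TZVP//B3LYP-D3(BJ)/def2-SVP in the gas phase and the energies are given in electronic energy, unless something else is named; a barrier is counted from the separated molecules.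

Start with C3-C2 and C8-C4 on the meta side. The calculation finds 2.08 Å for C3-C2 and 2.49 Å for C8-C4 at the transition state of the exo meta path. C3-C2 has made 45% of its change in bond order, and C8-C4 has made 25% of its change in bond order. This path has a barrier on the exo meta path of 16.8 kcal/mol in electronic energy above the separated molecules at ωB97M-V/def2-TZVP//B3LYP-D3(BJ)/def2-SVP in the gas phase.

Its endo twin shows 2.07 Å for C3-C2 and 2.52 Å for C8-C4 at the transition state of the endo meta path. C3-C2 has made 46% of its change in bond order, and C8-C4 has made 23% of its change in bond order. The computed value here is a barrier on the endo meta path of 16.2 kcal/mol in electronic energy above the separated molecules at ωB97M-V/def2-TZVP//B3LYP-D3(BJ)/def2-SVP in the gas phase.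

Now the other pairing, C3-C4 and C8-C2. The optimised structure has 2.57 Å for C3-C4 and 2.05 Å for C8-C2 at the transition state of the endo para path. C3-C4 has made 21% of its change in bond order, and C8-C2 has made 47% of its change in bond order. This path comes to a barrier on the endo para path of 15.7 kcal/mol in electronic energy above the separated molecules at ωB97M-V/def2-TZVP//B3LYP-D3(BJ)/def2-SVP in the gas phase.

The exo counterpart has 2.56 Å for C3-C4 and 2.07 Å for C8-C2 at the transition state of the exo para path. C3-C4 has made 23% of its change in bond order, and C8-C2 has made 46% of its change in bond order. Its computed value is a barrier on the exo para path of 16.6 kcal/mol in electronic energy above the separated molecules at ωB97M-V/def2-TZVP//B3LYP-D3(BJ)/def2-SVP in the gas phase.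

And the reaction energies? In rising order of the reaction energy in electronic energy between the separate, relaxed molecules of the two sides at ωB97M-V/def2-TZVP//B3LYP-D3(BJ)/def2-SVP in the gas phase: the endo meta path, -48.5 kcal/mol, and the endo para path, -48.5 kcal/mol, and the exo meta path, -48.5 kcal/mol, and the exo para path, -48.5 kcal/mol, about the same.

Now the barriers side by side. Across the four paths the calculation has a range of 1.1 kcal/mol between the lowest and the highest value of the barrier in electronic energy above the separated molecules at ωB97M-V/def2-TZVP//B3LYP-D3(BJ)/def2-SVP in the gas phase in the series. The barrier in electronic energy above the separated molecules at ωB97M-V/def2-TZVP//B3LYP-D3(BJ)/def2-SVP in the gas phase of the endo para path and that of the endo meta path lie 0.5 kcal/mol apart, which counts as about the same. The endo para path and the endo meta path lie too close to name a winner.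

Does the name exo or endo matter within one pairing? The barrier in electronic energy above the separated molecules at ωB97M-V/def2-TZVP//B3LYP-D3(BJ)/def2-SVP in the gas phase on the exo meta path, 16.8 kcal/mol, and that on the endo meta path, 16.2 kcal/mol, are about the same. On the para side, the barrier in electronic energy above the separated molecules at ωB97M-V/def2-TZVP//B3LYP-D3(BJ)/def2-SVP in the gas phase on the endo para path, 15.7 kcal/mol, and that on the exo para path, 16.6 kcal/mol, are about the same.

Which new bond has come further in each structure? At the transition state of the exo meta path, C3-C2 is further along than C8-C4, and at the transition state of the endo meta path, C3-C2 is further along than C8-C4. On the para side, at the transition state of the endo para path, C8-C2 is further along than C3-C4, and at the transition state of the exo para path, C8-C2 is further along than C3-C4.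

And where on the way from the two molecules to the ring do these structures stand? The transition state is early in all four paths.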